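On seeing `CON` and `CC(C)=CN` side by side, the forecaster thought of a four-centre addition of a sigma bond to a pi bond. The forecaster judged such an addition to be electronically unfavourable. The methyl carbon would have to keep partial bonds to its old oxygen and to its new carbon at once, and the forecaster pictured this as a front-side kind of substitution. Barriers for steps of this kind were expected to be very high. The forecaster argued that the regiochemistry gives no help, because the amino group should make the remote alkene carbon the nucleophilic end, while the electrophilic methyl group would go to the carbon that bears the amino group. Some compensation was expected from positive charge at the tertiary carbon, which the forecaster thought its two methyl groups would stabilise. The forecaster reasoned that the aminooxy group should be a poor leaving group. From these points the forecaster inferred a barrier within the range that it thought typical of the class.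

For the geometry, the forecaster expected the methyl carbon to stand fairly close to its new carbon partner. The oxygen contact to the tertiary carbon should be the longer of the two forming contacts, because the forecaster thought that a centre with cation character could wait for the oxygen. The forecaster reasoned that the reaction should be moderately exothermic. With the breaking bond strongly stretched and both forming bonds long, the forecaster concluded that the transition state would be central.

The labelled reaction is `N[O:9][CH3:3].C[C:7](C)=[CH:4]N>>C[C:7](C)([O:9]N)[C@H:4](N)[CH3:3]`. As drawn, C3 is bonded to O9 in the methoxyamine, and C7 and C4 share the double bond of the second reactant; C7 bears two methyl groups and C4 the amino group. In the product `[CH3:3][C@@H:4](N)[C:7](C)(C)[O:9]N` the bond C3-C4 forms and the bond O9-C7 forms, whereas C3-O9 breaks. The bond C7-C4 drops to a single bond. At the transition state the reacting atoms C3, C4, C7 and O9 make up a ring of four atoms.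

The RGD1 data set gives the saddle point and the energies: electronic energies at B3LYP-D3/TZVP in the gas phase, each side as the set optimised it, each molecule on its own. Ours, on the set's geometries, are the bond orders (Wiberg, IAO basis) and the IAO charges, at B3LYP-D3(BJ)/def2-SVP. The set assigned the saddle point to this reaction with a trained classifier, and it reports no path followed from it at a DFT level.

The geometry of the ring comes before the energies. The optimised saddle point has C3-C4 measuring 2.41 Å at the transition state. On this carbon-carbon distance, the forecast of 2.10 Å for C3-C4 came out 0.31 Å too short. The second new contact appears as O9-C7 measuring 1.91 Å. The forecast of 2.40 Å for O9-C7 came out 0.49 Å too long. The bond that is given up is found as C3-O9 measuring 2.13 Å.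

The bond orders describe the same picture in another measure. The Wiberg analysis yields C3-O9 with a bond order of 0.39, and the bond order of C3-C4 at the transition state, 0.40, and that of O9-C7, 0.41, are about the same. The former double bond appears as C7-C4 with a bond order of 1.36 at the transition state. Expressed as shares of each bond's change, C3-C4 has made 40% of its change in bond order, O9-C7 has made 43% of its change in bond order, and C3-O9 has made 60% of its change in bond order. For the ring as a whole, the three forming and breaking bonds have made 48% of their change in bond order on average. Regarding the position of the saddle point between the two sides, the blind forecast that the transition state would be central holds: this is a central transition state.

The energies remain. The product side comes out with a -21.2 kcal/mol reaction energy. For the back reaction the data set gives an 88.9 kcal/mol reverse barrier above the product. In the forward direction the calculation finds a barrier of 67.6 kcal/mol above the separate reactants. For this height, the blind forecast of 88.0 kcal/mol for the barrier came out 20.4 kcal/mol too high. A second calculation, at the more reliable ωB97M-V/def2-TZVP//B3LYP-D3(BJ)/def2-SVP and with each molecule at its lowest located minimum, gives this step a forward barrier of 79.3 kcal/mol.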